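`C[C:5]1=[C:2](N)[N:7]=[N:3][CH2:4]1`

Two bonds have to break, C2-N7 and C4-C5, and no bond forms between atoms that were unconnected. The starting material `C[C:5]1=[C:2](N)[N:7]=[N:3][CH2:4]1` is drawn as a ring of five atoms. C5 carries the methyl group and C2 the amino group, and a double bond joins these two carbons. C2 is joined to N7, N7 to N3 by a double bond, N3 to the ring's methylene carbon C4, and C4 to C5. Cutting the two bonds opens this ring into two molecules. One is `[CH2:4]=[N+:3]=[N-:7]`, the chain C4, N3, N7, with a formal positive charge on N3 and a formal negative charge on N7. The other is `C[C:5]#[C:2]N`, which keeps C5 and C2 with their groups. C2-C5 rises to a triple bond, and C4-N3 rises to a double bond. N7-N3 is drawn double on both sides.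

The saddle point and the minima on both sides were optimised at B3LYP-D3(BJ)/def2-SVP, and at the saddle point the reacting atoms form a ring of five atoms. Every other level discussed here is a single point on those geometries. Two questions are open. How high is the barrier to this ring opening? And how far does the number differ from level to level? Barriers are counted from the minimum at the reactant end of the path; unless something else is named they are given in electronic energy, in the gas phase, at B3LYP-D3(BJ)/def2-SVP.

The shifts come ahead of the barriers themselves. The dispersion term comes up for inspection to begin with. At B3LYP-D3(BJ)/def2-SVP, in electronic energy, the D3(BJ) dispersion term moves the barrier, counted from the minimum at the reactant end of the path, by 0.1 kcal/mol, which counts as about the same. Next comes M06-2X/def2-TZVP, with another functional and another basis set. Going from B3LYP-D3(BJ)/def2-SVP to M06-2X/def2-TZVP//B3LYP-D3(BJ)/def2-SVP, in electronic energy in the gas phase, raises the barrier, counted from the minimum at the reactant end of the path, by 1.9 kcal/mol. The remaining level keeps that basis set under a third functional. Going from B3LYP-D3(BJ)/def2-SVP to ωB97M-V/def2-TZVP//B3LYP-D3(BJ)/def2-SVP, in electronic energy in the gas phase, raises the barrier, counted from the minimum at the reactant end of the path, by 5.7 kcal/mol.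

Now the barriers, in the same sequence. The reference figure for this ring opening is a barrier in electronic energy above the minimum at the reactant end of the path at B3LYP-D3(BJ)/def2-SVP in the gas phase that comes to 74.5 kcal/mol. Removing the dispersion term leaves a barrier in electronic energy above the minimum at the reactant end of the path at B3LYP/def2-SVP//B3LYP-D3(BJ)/def2-SVP in the gas phase that comes to 74.4 kcal/mol. The third entry in the sequence is a barrier in electronic energy above the minimum at the reactant end of the path at M06-2X/def2-TZVP//B3LYP-D3(BJ)/def2-SVP in the gas phase that comes to 76.3 kcal/mol. The sequence closes with a barrier in electronic energy above the minimum at the reactant end of the path at ωB97M-V/def2-TZVP//B3LYP-D3(BJ)/def2-SVP in the gas phase that comes to 80.1 kcal/mol.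

What of the other end of the path, where `C=[N+]=[N-]` and `CC#CN` stand? The reference figure here is a reaction energy in electronic energy between the minima at the two ends of the path at B3LYP-D3(BJ)/def2-SVP in the gas phase that comes to 54.2 kcal/mol. Removing the dispersion term leaves a reaction energy in electronic energy between the minima at the two ends of the path at B3LYP/def2-SVP//B3LYP-D3(BJ)/def2-SVP in the gas phase that comes to 52.0 kcal/mol. The third entry is a reaction energy in electronic energy between the minima at the two ends of the path at M06-2X/def2-TZVP//B3LYP-D3(BJ)/def2-SVP in the gas phase that comes to 53.4 kcal/mol. The sequence closes with a reaction energy in electronic energy between the minima at the two ends of the path at ωB97M-V/def2-TZVP//B3LYP-D3(BJ)/def2-SVP in the gas phase that comes to 58.6 kcal/mol.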